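`C=[CH:4][CH2:7][CH:3](O)[N:1](C)C`

Four reacting atoms make up the ring at the saddle point of this step, N1, C3, C7 and C4, and the step as drawn is `C=[CH:4][CH2:7][CH:3](O)[N:1](C)C>>C=[CH:4][N:1](C)C.O[CH:3]=[CH2:7]`.

Reading the left side for my own record: C3 carries the hydroxyl group and N1 with its two methyl groups, C7 is the methylene carbon between C3 and C4, and C4 is the inner carbon of the terminal vinyl group. On the right side, N1 is bonded to C4 in one fragment, while C3 and C7 are the two carbons of the other, with the hydroxyl group still on C3. So N1-C4 forms, C7-C4 and N1-C3 break, and C3-C7 rises to a double bond. One molecule goes in and two come out.

The saddle point and the minima on both sides were optimised at B3LYP-D3(BJ)/def2-SVP in the gas phase, and every other level here is a single point on those structures. What I want to keep from this step: how high is the barrier at that level, what do the other two levels give on the same structures, and how far does each stand from the geometry's own number? And what is the reaction energy at each of the three?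

For these notes, energies are given in electronic energy at B3LYP-D3(BJ)/def2-SVP in the gas phase, unless something else is named, and a barrier is counted from the minimum at the reactant end of the path.

Opening with the level that located the saddle point, the calculation finds a barrier of 71.3 kcal/mol in electronic energy above the minimum at the reactant end of the path at B3LYP-D3(BJ)/def2-SVP in the gas phase. With the dispersion term left out of the energy, the single point carries a barrier of 73.2 kcal/mol in electronic energy above the minimum at the reactant end of the path at B3LYP/def2-SVP//B3LYP-D3(BJ)/def2-SVP in the gas phase. Changing both functional and basis set brings a barrier of 70.6 kcal/mol in electronic energy above the minimum at the reactant end of the path at M06-2X/def2-TZVP//B3LYP-D3(BJ)/def2-SVP in the gas phase.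

Now the two ends of the path, in the same order of levels. The step comes out with a reaction energy of 10.1 kcal/mol in electronic energy between the minima at the two ends of the path at B3LYP-D3(BJ)/def2-SVP in the gas phase. The single point with the dispersion term left out has a reaction energy of 7.3 kcal/mol in electronic energy between the minima at the two ends of the path at B3LYP/def2-SVP//B3LYP-D3(BJ)/def2-SVP in the gas phase. The remaining level has a reaction energy of 12.3 kcal/mol in electronic energy between the minima at the two ends of the path at M06-2X/def2-TZVP//B3LYP-D3(BJ)/def2-SVP in the gas phase.

Next, the shifts on the barrier, again level by level. For the dispersion term, at B3LYP-D3(BJ)/def2-SVP, in electronic energy, the D3(BJ) dispersion term lowers the barrier, counted from the minimum at the reactant end of the path, by 1.8 kcal/mol. Then, for the other functional and basis set, set against B3LYP-D3(BJ)/def2-SVP, M06-2X/def2-TZVP//B3LYP-D3(BJ)/def2-SVP moves the barrier, counted from the minimum at the reactant end of the path, by 0.8 kcal/mol, which counts as about the same, both in electronic energy in the gas phase.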